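In `CC(C)(C)[C:6]1=[CH:8][C@H:11]2[O:2][C:3](=O)[C@:7]1(F)[CH:9]=[CH:5]2`, C7 carries a fluorine atom and C11 a hydrogen atom, while C6, next to C7, carries a tert-butyl group. The reaction as drawn is `CC(C)(C)[C:6]1=[CH:8][C@H:11]2[O:2][C:3](=O)[C@:7]1(F)[CH:9]=[CH:5]2>>O=[C:3]=[O:2].CC(C)(C)[c:6]1[c:7](F)[cH:9][cH:5][cH:11][cH:8]1`.

As drawn, from left to right, this step is a retro-Diels-Alder loss of carbon dioxide from the bicyclic adduct of a 2-pyrone and an alkyne.

What is the reactant built from? A six-membered carbon ring runs through C6, C8, C11, C5, C9 and C7, with double bonds at C6-C8 and C9-C5. A two-atom bridge spans this ring from C7 to C11. It consists of C3, which bears a carbonyl oxygen, and O2, and these two atoms make up an ester group.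

Which bonds are gone, and which are new? C7-C3 breaks and C11-O2 breaks. No two atoms that stand apart in the reactant are bonded on the product side. O2-C3 rises to a double bond.

What stands on the product side? C3 with its two oxygen atoms is carbon dioxide, `O=C=O`. The six-membered ring is a benzene ring in `CC(C)(C)[c:6]1[cH:8][cH:11][cH:5][cH:9][c:7]1F`. C7-C9, C7-C6, C5-C11 and C11-C8 gain double-bond character there, and C6-C8 and C9-C5 are ring bonds of the benzene ring.

All energies are electronic energies in the gas phase; a reaction energy is the difference between the separate, relaxed molecules of the two sides; the geometries come from B3LYP-D3(BJ)/def2-SVP and stay the same at both levels. This step's reaction energy reads -54.4 kcal/mol at B3LYP/def2-SVP and -48.5 kcal/mol at B3LYP-D3(BJ)/def2-SVP; the shift is +5.9 kcal/mol. Within the class, over 367 counted steps, the shift has a median of +5.7 kcal/mol, eight of ten from +5.4 kcal/mol to +6.4 kcal/mol; among those counted, this step lies inside that span. As to a further step of the class, the reaction energy at B3LYP-D3(BJ)/def2-SVP is estimated as the one at B3LYP/def2-SVP plus 5.7 kcal/mol, with a margin of 0.7 kcal/mol (how far that span reaches from its median); such a margin covers the move from one level to the other and says nothing of the error left at the second. For this step the rule yields -54.4 kcal/mol plus 5.7 kcal/mol, that is -48.7 kcal/mol, where B3LYP-D3(BJ)/def2-SVP gives -48.5 kcal/mol; the two values lie 0.2 kcal/mol apart, inside the margin.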